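The question is what changes in the ring closure `C[C:5](=[CH2:8])[C-:2](c1cccc(F)c1)[N+:9](C)=[CH2:3]>>C[C:5]1=[C:2](c2cccc(F)c2)[N:9](C)[CH2:3][CH2:8]1` when the 3-fluorophenyl group on C2 is replaced by the dimethoxymethyl group of `C=C(C)[C-](C(OC)OC)[N+](=C)C`.

As drawn, C2 carries the formal negative charge and is bonded to C5 and to N9, which carries the formal positive charge. N9 also holds a methyl group and a double bond to the methylene end C3; C5 also holds a methyl group and a double bond to the methylene end C8. C3-C8 forms and closes the ring of `C[C:5]1=[C:2](c2cccc(F)c2)[N:9](C)[CH2:3][CH2:8]1`. C2-C5 rises to a double bond, N9-C3 drops to a single bond, and C5-C8 drops to a single bond. The varied group stands on C2, an atom that gains a bond in the drawn sense through C2-C5. C2 is no end of the new bond: N9 stands between C2 and C3, and C5 stands between C2 and C8. Everything else in the two reactants is identical.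

Three things are open. How high is the barrier in each member? What does C3-C8 look like at each transition state? Where does each reaction end?

What follows is electronic energy at ωB97M-V/def2-TZVP on geometries from B3LYP-D3(BJ)/def2-SVP in the gas phase, with each barrier counted from the reactant at its lowest located minimum, wherever nothing else is named. For the height of the barrier, from the dimethoxymethyl member to the 3-fluorophenyl member the barrier in electronic energy above the reactant at its lowest located minimum at ωB97M-V/def2-TZVP//B3LYP-D3(BJ)/def2-SVP in the gas phase goes up by 2.9 kcal/mol, from 7.1 kcal/mol to 10.0 kcal/mol.

The bond to look at in each transition state is C3-C8, the one new bond of the step. The optimised structures have C3-C8 at 2.47 Å at the transition state of the 3-fluorophenyl member and C3-C8 at 2.44 Å at the transition state of the dimethoxymethyl member. Bond length is one measure and bond order another. The bond orders are of Wiberg's kind, in the IAO basis, at B3LYP-D3(BJ)/def2-SVP. In these terms, the share of its change in bond order that C3-C8 has made at the transition state of the dimethoxymethyl member, 31%, and that at the transition state of the 3-fluorophenyl member, 28%, are about the same. For the position on the path, the transition state is early in both members.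

Then comes the end of the step, where the ring is closed: the reaction energy in electronic energy between the reactant and the product, each at its lowest located minimum at ωB97M-V/def2-TZVP//B3LYP-D3(BJ)/def2-SVP in the gas phase for the dimethoxymethyl member, -49.6 kcal/mol, is higher than that for the 3-fluorophenyl member, -50.7 kcal/mol. Finally, the barriers once again: the barrier in electronic energy above the reactant at its lowest located minimum at B3LYP-D3(BJ)/def2-SVP in the gas phase for the dimethoxymethyl member, 7.5 kcal/mol, is lower than that for the 3-fluorophenyl member, 11.0 kcal/mol.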